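`Brc1ccc([C@@H:2]2[CH2:6][C@H:1]3[CH:9]=[CH:4][C@@H:7]2[CH:11]=[CH:3]3)cc1>>Brc1ccc([CH:2]=[CH2:6])cc1.[cH:1]1[cH:9][cH:4][cH:7][cH:11][cH:3]1`

`O=C(C(F)(F)F)[C@@H:2]1[CH2:6][C@@H:1]2[CH:9]=[CH:4][C@H:7]1[CH:11]=[CH:3]2>>O=C(C(F)(F)F)[CH:2]=[CH2:6].[cH:1]1[cH:9][cH:4][cH:7][cH:11][cH:3]1`

One class holds both reactions shown: taken from left to right as drawn, either one is a retro-Diels-Alder loss of an alkene from a bicyclooctadiene to an arene.

The same labelled skeleton stands on the left-hand side of both reactions: a bicyclic diene whose bridgehead carbons C1 and C7 are linked by three bridges. One bridge runs through C9 and C4, joined by a double bond; one runs through C3 and C11, also joined by a double bond; and one runs through C6 and C2, joined by a single bond. The right-hand side of each reaction holds two separate molecules: benzene, whose ring atoms are C1, C9, C4, C7, C11 and C3, and an alkene made up of C2 and C6. Two bonds break, C1-C6 and C7-C2. C2-C6 rises to a double bond. C1-C9, C1-C3, C4-C7 and C7-C11, drawn single on the left-hand side, gain double-bond character as bonds of the arene ring. C9-C4 and C11-C3, drawn double on the left-hand side, stand as arene ring bonds on the right-hand side.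

The one group that is changed sits on C2, an atom whose bonds change, on both sides of the reaction. In the 4-bromophenyl member, C2 carries a benzene ring through one of its carbons, with the bromine para to that carbon. In the trifluoroacetyl member, C2 carries a carbonyl carbon, and the trifluoromethyl group stands on that carbonyl carbon.

At neither level is a structure relaxed again: reactants and products stand as optimised at B3LYP-D3(BJ)/def2-SVP; only the level changes; the reaction energies stay electronic and in the gas phase; either member's reaction energy is a difference between the separate, relaxed molecules of the two sides: right-hand side less left-hand side; which member has the lower, that is the more negative, reaction energy is said only for differences above 1.0 kcal/mol.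

The 4-bromophenyl member's reaction energy at B3LYP-D3(BJ)/def2-SVP amounts to -8.7 kcal/mol, the trifluoroacetyl member's to -5.1 kcal/mol; the 4-bromophenyl member's reaction energy is the lower of the two, by 3.6 kcal/mol.

The reaction energies at B3LYP-D3(BJ)/def2-TZVP are -14.5 kcal/mol (the 4-bromophenyl member) and -12.2 kcal/mol (the trifluoroacetyl member); the two differ by 2.3 kcal/mol, with the 4-bromophenyl member the lower.

The trifluoroacetyl member's reaction energy less the 4-bromophenyl member's equals the energy of an exchange on paper, in which the trifluoroacetyl member's reaction runs forwards and the 4-bromophenyl member's backwards.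

From B3LYP-D3(BJ)/def2-SVP to B3LYP-D3(BJ)/def2-TZVP, -5.8 kcal/mol is the shift of the 4-bromophenyl member's reaction energy and -7.1 kcal/mol that of the trifluoroacetyl member's; the difference was +3.6 kcal/mol and becomes +2.3 kcal/mol: a change of 1.3 kcal/mol.

For this class the count runs over 86 pairs, which draw on 83 reactions: signs aside, the median is 6.2 kcal/mol for a reaction energy's shift and 0.3 kcal/mol for a difference's change, and 1.0 kcal/mol bounds the change in eight pairs out of ten; for the 40 pairs that can be ranked at B3LYP-D3(BJ)/def2-SVP, the ranking at B3LYP-D3(BJ)/def2-TZVP is the same in 31, reversed in none and too close to call in 9; that count includes this pair.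

Given a further pair from this class, estimate the difference at B3LYP-D3(BJ)/def2-TZVP by the one at B3LYP-D3(BJ)/def2-SVP; eight times out of ten the two lie within 1.0 kcal/mol; the lower member stays the lower in 31 of 40 pairs that can be ranked; for a single reaction energy the median shift is 6.2 kcal/mol, two times the difference's 0.3 kcal/mol or more; whether either level is right in itself, these counts do not say.

This pair: a change of 1.3 kcal/mol in the difference, outside the 1.0 kcal/mol that covers eight pairs in ten; at B3LYP-D3(BJ)/def2-SVP as at B3LYP-D3(BJ)/def2-TZVP, the lower reaction energy belongs to the 4-bromophenyl member.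

How often such an estimate holds was counted on some computed cases of the class; for further cases it may hold less often.

The reaction energies are better taken from ωB97M-V/def2-TZVP, which on the same geometries gives -3.0 kcal/mol for the 4-bromophenyl member and -0.7 kcal/mol for the trifluoroacetyl member.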